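Notes to self. Bonds to sort out, by label, in `CC1(c2ccco2)C[C:1](=[O+:3][O-:8])C1>>CC1(c2ccco2)C[C:1]2(C1)[O:3][O:8]2`: C1-O8 is the new bond, C1-O3 drops to a single bond, and no bond is lost. The step drawn here, read from left to right, is a closure of a carbonyl oxide to a dioxirane. The reactant is a cyclobutane with a methyl group and a furan ring on one ring carbon, the furan joined there through the carbon next to its oxygen. The ring carbon opposite is C1, the carbon of the carbonyl oxide. C1 bears no hydrogen, and its double bond runs out of the ring to O3. O3 carries a formal plus charge. O8 is the terminal oxygen, with a formal minus charge and one bond in the reactant. The product is a dioxirane, with no formal charge on any atom. Its three-membered ring holds one carbon and two oxygens. C1 is a spiro carbon on this side, shared between that ring and the cyclobutane, and O3 and O8 are both plain two-bonded oxygens. Geometries, harmonic frequencies and energies are all computed at B3LYP-D3(BJ)/def2-SVP in the gas phase; for both reaction energies the reactant side's energy is taken off the product side's: a difference between the reactant and the product, each at its lowest located minimum; throughout this class one molecule becomes another; the free energies refer to 298.15 K and to ideal gases at 1 atm each; by the entropy term is meant minus the temperature times the step's change of entropy: plus where entropy falls, minus where it rises. For this step the calculation gives a reaction energy of -21.9 kcal/mol in electronic energy and of -20.6 kcal/mol in free energy: its correction is +1.3 kcal/mol. The number of molecules stays the same, so translation and nearly all rotation carry over: the entropy term alone comes to +0.9 kcal/mol; zero-point energy and thermal enthalpy make up the other +0.4 kcal/mol of the correction. Whatever the class, over 17,607 computed steps in which one molecule becomes another, the largest with 26 non-hydrogen atoms, +0.1 kcal/mol is the median correction, and from -1.6 kcal/mol to +3.1 kcal/mol lie four in five; where no class is known, the rule by the count of molecules adds nothing to the electronic reaction energy; keep a margin of 3.0 kcal/mol. Counting this class alone, 32 steps give a median correction of +1.1 kcal/mol, four in five between +0.3 kcal/mol and +1.6 kcal/mol; this step's own correction lies inside that range. The class's rule gives a further step's reaction energy in free energy as its electronic reaction energy plus 1.1 kcal/mol, and its margin is 0.8 kcal/mol, the greatest distance from the median inside that range; at least four in five of the counted steps lie within it; both margins are on the correction between the two kinds of energy, neither on the level's own error; a class whose margin is over half of its median (0.8 kcal/mol on 1.1 kcal/mol) settles the correction's sign in four cases of five and leaves its size between +0.3 kcal/mol and +1.6 kcal/mol: the sign carries over, the amount does not. Worked on this step, the rule by the count of molecules keeps -21.9 kcal/mol; the calculation has -20.6 kcal/mol; the two lie 1.3 kcal/mol apart, inside the count's margin of 3.0 kcal/mol. With the class's median instead, -21.9 kcal/mol plus 1.1 kcal/mol makes -20.8 kcal/mol, 0.2 kcal/mol away from the computed -20.6 kcal/mol, inside the class's margin of 0.8 kcal/mol; of the two the class's rule lands nearer.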